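Question: for the ring closure `Br[C:2]#[N+:3][O-:1].C[C:6](C)=[CH2:5]>>C[C:6]1(C)[O:1][N:3]=[C:2](Br)[CH2:5]1`, how high is the barrier at each level of theory applied to it, and how does each value stand against that of the level at which the structures were optimised?

Answer. Start from the drawn structures. In `Br[C:2]#[N+:3][O-:1]` the carbon C2 carries a bromine atom and is joined by a triple bond to N3, which bears a formal positive charge; N3 in turn is joined to O1, which bears a formal negative charge. In `C[C:6](C)=[CH2:5]` the double bond runs between C5, a methylene end with two hydrogen atoms, and C6, which carries two methyl groups. The product `C[C:6]1(C)[O:1][N:3]=[C:2](Br)[CH2:5]1` is a ring of five atoms: O1, N3, C2, C5 and C6.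

Reading reactants against product gives the bond changes. Two new bonds appear: C2-C5 forms and O1-C6 forms. The oxygen end thus goes to the carbon with the two methyl groups, and the brominated carbon goes to the methylene end. C2-N3 drops to a double bond. C5-C6 drops to a single bond. Both formal charges are gone in the product. At the saddle point the reacting atoms form a ring of five atoms.

The saddle point and the minima on both sides were optimised at B3LYP-D3(BJ)/def2-SVP in the gas phase; every other level is a single point on those structures. Two questions are open. What barrier does each level assign to this step? By how much does each value differ from that of the geometry's own level?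

A convention comes before any number: energies are given in electronic energy at B3LYP-D3(BJ)/def2-SVP in the gas phase, unless something else is named, and a barrier is counted from the separated molecules.

For the geometry's own level, the calculation finds a 4.9 kcal/mol barrier in electronic energy above the separated molecules at B3LYP-D3(BJ)/def2-SVP in the gas phase. Keeping the basis set and exchanging the functional leads to a 5.9 kcal/mol barrier in electronic energy above the separated molecules at PBE0-D3(BJ)/def2-SVP//B3LYP-D3(BJ)/def2-SVP in the gas phase. With this second functional and the other basis set, the result is a 7.4 kcal/mol barrier in electronic energy above the separated molecules at PBE0-D3(BJ)/def2-TZVP//B3LYP-D3(BJ)/def2-SVP in the gas phase. The last level in the series yields a 9.9 kcal/mol barrier in electronic energy above the separated molecules at ωB97M-V/def2-TZVP//B3LYP-D3(BJ)/def2-SVP in the gas phase.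

Now the shifts against the geometry's own level, in the same order of levels. In electronic energy in the gas phase, the change from B3LYP-D3(BJ)/def2-SVP to PBE0-D3(BJ)/def2-SVP//B3LYP-D3(BJ)/def2-SVP moves the barrier, counted from the separated molecules, by 1.0 kcal/mol, which counts as about the same. In electronic energy in the gas phase, the change from B3LYP-D3(BJ)/def2-SVP to PBE0-D3(BJ)/def2-TZVP//B3LYP-D3(BJ)/def2-SVP raises the barrier, counted from the separated molecules, by 2.5 kcal/mol. In electronic energy in the gas phase, the change from B3LYP-D3(BJ)/def2-SVP to ωB97M-V/def2-TZVP//B3LYP-D3(BJ)/def2-SVP raises the barrier, counted from the separated molecules, by 5.0 kcal/mol.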